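The forecaster had the drawn structures, the bonds that change, the level and the medium. It had no number from the calculation: no energy, no length, no bond order. I start from the same place.

The step as drawn is `FC(F)(F)/[CH:1]=[CH:4]/[CH:7]=[CH2:8].O=[N+]([O-])/[CH:9]=[CH:2]/C(F)(F)F>>O=[N+]([O-])[C@H:9]1[C@@H:1](C(F)(F)F)[CH:4]=[CH:7][CH2:8][C@@H:2]1C(F)(F)F`. The step drawn here, read from left to right, is a Diels-Alder reaction. Partner A is `[CH2:8]=[CH:7]/[CH:4]=[CH:1]/C(F)(F)F`, which bears C1, C4, C7 and C8, and partner B is `O=[N+]([O-])/[CH:9]=[CH:2]/C(F)(F)F`, which bears C2 and C9.

I read the chain of partner A from one end. C1 carries a trifluoromethyl group and a double bond to C4. C4 is joined by a single bond to C7. C7 carries a double bond to C8, and C8 is a methylene end. Partner B has one double bond, between C9 and C2. C9 carries the nitro group. C2 carries a trifluoromethyl group.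

The product tells me what happens to these atoms. Two bonds form: C8-C2 and C1-C9. A six-membered ring closes. C7-C4 rises to a double bond. C4-C1 drops to a single bond, and so does C8-C7. C2-C9 drops to a single bond as well. In the ring, C9 is bonded to both C1 and C2.

I turn to the forecaster's reasoning. The forecaster judged partner B strongly electron-poor, given its nitro and trifluoromethyl groups. It reasoned that such a partner would ordinarily react readily with an electron-rich diene. It thought the trifluoromethyl group on C1 would pull electron density out of partner A. The forecaster concluded that the donor-acceptor interaction would be weakened, and it expected a barrier raised by that poor match.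

Next the forecaster pictured two unequal forming bonds. It argued that C1 and C9 would each bring a substituent to the same contact. It reasoned that the polarisation of partner B should also favour the unsubstituted end C8 bonding to C2. It expected C8-C2 to be the shorter bond, and it expected C1-C9 to be the longer one. It pictured both bonds as still some way from their final lengths, and it expected partner A to be only partly rearranged. The forecaster concluded that the transition state should sit at a central position.

Now I go to the calculation. I begin with the saddle point itself. It has a single imaginary frequency of 400i cm-1. The path runs in one stage.

I take the contact at the methylene end. The optimised structure has C8-C2 at 2.18 Å at the transition state. The forecast of 2.15 Å for C8-C2 turned out 0.03 Å too short, which counts as a hit.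

Now the contact at the carbon with the trifluoromethyl group. There the geometry has C1-C9 at 2.37 Å. The forecast of 2.45 Å for C1-C9 turned out 0.08 Å too long, which counts as a hit.

In the finished ring I find C8-C2 at 1.54 Å at the product end of the path and C1-C9 at 1.54 Å.

Now the electrons. The bond orders are of Wiberg's kind, in the IAO basis and the charges are IAO charges, at B3LYP-D3(BJ)/def2-SVP. I look at the old skeleton at the saddle point. Along partner A stand a C7-C4 bond order of 1.34 at the transition state, a C8-C7 bond order of 1.50 and a C4-C1 bond order of 1.53. In partner B there is a C2-C9 bond order of 1.46.

How far has each forming bond come? C8-C2 has covered 38% of the way to its product bond order. C1-C9 has covered 27% of the way to its product bond order. On average the two forming bonds stand at 32% of their change in bond order. The blind forecast that the transition state would be central does not hold: this is an early transition state.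

Charges next, each atom beside itself. At the methylene end I have C8 with a charge of -0.26 e at the reactant end of the path and C8 with a charge of -0.24 e at the transition state. Across that contact I have C2 with a charge of -0.16 e at the reactant end of the path and C2 with a charge of -0.18 e at the transition state. The second contact starts from C1 with a charge of -0.20 e at the reactant end of the path and comes to C1 with a charge of -0.17 e at the transition state. Its other end has C9 with a charge of -0.06 e at the reactant end of the path and C9 with a charge of -0.09 e at the transition state.

Energy comes at the end of my list. The setting, unless another is named: electronic energy, ωB97M-V/def2-TZVP//B3LYP-D3(BJ)/def2-SVP, the gas phase, with a barrier measured from the separated molecules.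

The frontier orbitals come in here. The gap from the HOMO of partner B to the LUMO of partner A at B3LYP-D3(BJ)/def2-SVP, 6.9 eV, is larger than the gap from the HOMO of partner A to the LUMO of partner B at B3LYP-D3(BJ)/def2-SVP, 3.8 eV.

Bending each partner into its saddle geometry has a price. For partner A I find an electronic distortion energy of partner A of 17.5 kcal/mol at B3LYP-D3(BJ)/def2-SVP in the gas phase. For partner B I find an electronic distortion energy of partner B of 11.8 kcal/mol at B3LYP-D3(BJ)/def2-SVP in the gas phase. Then comes an electronic interaction energy of -23.9 kcal/mol between the two distorted partners at the transition state at B3LYP-D3(BJ)/def2-SVP in the gas phase.

Across the whole step the calculation has a reaction energy of -49.5 kcal/mol between the separate, relaxed molecules of the two sides, in electronic energy at ωB97M-V/def2-TZVP//B3LYP-D3(BJ)/def2-SVP in the gas phase.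

The height of the pass is the question I have left. A first figure is a 5.5 kcal/mol barrier above the separated molecules, in electronic energy at B3LYP-D3(BJ)/def2-SVP in the gas phase. The figure I commit to is a 14.1 kcal/mol barrier above the separated molecules, in electronic energy at ωB97M-V/def2-TZVP//B3LYP-D3(BJ)/def2-SVP in the gas phase. The blind forecast of 23.0 kcal/mol for the barrier in electronic energy above the separated molecules at ωB97M-V/def2-TZVP//B3LYP-D3(BJ)/def2-SVP in the gas phase turned out 8.9 kcal/mol too high.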